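Let's start with the bonds, class. In `FC(F)(F)C[C:8]#[CH:4].C1CO[BH:2]O1>>FC(F)(F)C[C:8](=[CH2:4])[B:2]1OCCO1` you have to make C8-B2 and C4-H2, and you have to break B2-H2. That is two bonds formed and one broken. What about C8-C4? It is drawn triple on the left and double on the right.

Now read the atoms. C8 carries the methylene group that leads on to the trifluoromethyl group, and C4 is the terminal carbon with its one hydrogen. B2 stands in a five-membered ring with two oxygens, and it carries H2. Where does each atom end up? On the right you see B2 on C8 and the former H2 on C4, and C4 now has two hydrogens.

The step drawn here, read from left to right, is a hydroboration of an alkyne by a free monomeric borane, boron and hydrogen adding to one side over four centres.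

What is still open? How high is the barrier for this step? How much energy lies between the two sides? And how far do those two numbers differ from level to level? You cannot read any of that off the drawing, so we turn to the calculation.

The saddle point and the minima on both sides were optimised at B3LYP-D3(BJ)/def2-SVP, and every other level you meet today is a single point on that set of structures. The setting, unless another is named: electronic energy, B3LYP-D3(BJ)/def2-SVP, the gas phase, with a barrier measured from the separated molecules.

How high is the barrier, then? The calculation finds a 30.8 kcal/mol barrier in electronic energy above the separated molecules at B3LYP-D3(BJ)/def2-SVP in the gas phase. And the two ends of the step? Here they are separated by a reaction energy of -54.7 kcal/mol in electronic energy between the separate, relaxed molecules of the two sides at B3LYP-D3(BJ)/def2-SVP in the gas phase. What does the dispersion term contribute to that barrier? At B3LYP-D3(BJ)/def2-SVP, in electronic energy, the D3(BJ) dispersion term lowers the barrier, counted from the separated molecules, by 5.4 kcal/mol.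

Now keep the structures and go through the other levels, one at a time. Begin with the level whose name differs from the geometry's own only by the dispersion term. Its single point carries a 36.2 kcal/mol barrier in electronic energy above the separated molecules at B3LYP/def2-SVP//B3LYP-D3(BJ)/def2-SVP in the gas phase. For the step as a whole, you get a reaction energy of -49.7 kcal/mol in electronic energy between the separate, relaxed molecules of the two sides at B3LYP/def2-SVP//B3LYP-D3(BJ)/def2-SVP in the gas phase.

Next comes the level that swaps the basis set. There you read a 38.7 kcal/mol barrier in electronic energy above the separated molecules at B3LYP/6-31G(d)//B3LYP-D3(BJ)/def2-SVP in the gas phase. How far is that from the geometry's own level? Set against B3LYP-D3(BJ)/def2-SVP, B3LYP/6-31G(d)//B3LYP-D3(BJ)/def2-SVP raises the barrier, counted from the separated molecules, by 7.9 kcal/mol; both barriers are in electronic energy in the gas phase. The step as a whole comes to a reaction energy of -49.7 kcal/mol in electronic energy between the separate, relaxed molecules of the two sides at B3LYP/6-31G(d)//B3LYP-D3(BJ)/def2-SVP in the gas phase.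

Last, stay on that basis set and change the name of the method. This single point carries a 31.8 kcal/mol barrier in electronic energy above the separated molecules at M06-2X/6-31G(d)//B3LYP-D3(BJ)/def2-SVP in the gas phase. For the whole step, you find a reaction energy of -53.1 kcal/mol in electronic energy between the separate, relaxed molecules of the two sides at M06-2X/6-31G(d)//B3LYP-D3(BJ)/def2-SVP in the gas phase.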